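How far does the barrier of this step depend on the kind of calculation, and what do I allow for on a next step of its class?

Start with the drawing, `CC/[CH:7]=[CH:5]/[CH2:1][O:8][C:9]#[N:6]>>CC[C@H:7]([CH:5]=[CH2:1])[N:6]=[C:9]=[O:8]`, and with the groups that sit on its reacting atoms. The step drawn here, read from left to right, is a [3,3]-sigmatropic rearrangement of an allylic cyanate or thiocyanate to an isocyanate or isothiocyanate.

The reactant is an unbranched chain that ends in a cyanate group. C7 carries the ethyl group and one hydrogen, and a double bond joins it to C5, which carries one hydrogen. That double bond is drawn trans, with the ethyl group and C1 on opposite sides. C1 is a methylene group between C5 and O8. O8 links C1 to C9, the carbon of the cyano group, and a triple bond joins C9 to N6. N6 is the terminal atom of the chain and carries nothing else.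

Now compare the two ends of the three-carbon unit. C7, which takes the new bond, has the ethyl group, while C1, which loses its bond to oxygen, has only its two hydrogens.

One bond forms, N6-C7, and one breaks, O8-C1. Four further bonds change order: C1-C5 rises to a double bond, C5-C7 drops to a single bond, C9-O8 rises to a double bond, and N6-C9 drops from a triple to a double bond. At the saddle point the reacting atoms form a ring of six atoms: C1, C5, C7, N6, C9 and O8.

The product is an isocyanate with a terminal vinyl group: C7 now bears the ethyl group, one hydrogen, C5 and N6, and it is a stereocentre, drawn with one configuration.

The geometries come from B3LYP-D3(BJ)/def2-SVP; the barriers, electronic energies in the gas phase, count from the reactant at its lowest located minimum. From B3LYP-D3(BJ)/def2-SVP to B3LYP-D3(BJ)/def2-TZVP this step's barrier goes from 12.7 kcal/mol to 11.0 kcal/mol: by -1.7 kcal/mol. That move has a median of -2.1 kcal/mol in its class (165 steps computed alike) and runs from -2.6 kcal/mol to -0.8 kcal/mol in eight of ten: this step lies inside that span. Add the class's median to a barrier at B3LYP-D3(BJ)/def2-SVP: in eight of ten or more of these steps the sum lay within 1.3 kcal/mol of the barrier at B3LYP-D3(BJ)/def2-TZVP; on a next step of the class allow for as much. For this step the sum is 10.6 kcal/mol and the barrier at B3LYP-D3(BJ)/def2-TZVP 11.0 kcal/mol: 0.4 kcal/mol apart, within the allowance; with nothing added the two barriers lie 1.7 kcal/mol apart; this step is one of the 165 steps counted.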